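I have this step, `C[C:7](C)=[S+:3][O-:5].O=C/[CH:2]=[CH:8]/C(F)(F)F>>C[C:7]1(C)[S:3][O:5][C@H:8](C(F)(F)F)[C@H:2]1C=O`: how far does its barrier differ from one level of theory to another?

Two bonds have to be made, C7-C2 and O5-C8. Alongside them, C7-S3 drops to a single bond and C2-C8 drops to a single bond. As drawn, from left to right, this step is a 1,3-dipolar cycloaddition of a sulfine (a thiocarbonyl oxide) to an alkene.

Let us read the structures before we touch any energy. On the left, C7 carries two methyl groups and a double bond to S3. S3 bears a formal positive charge and is bonded to O5, which bears a formal negative charge. In the other molecule, C2 carries the aldehyde group, C8 carries the trifluoromethyl group, and a double bond joins the two. On the right, C7, S3, O5, C8 and C2 make up a ring of five atoms, with the aldehyde and trifluoromethyl groups among its substituents.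

Between the two sides lies a saddle point, optimised along with the minima on both sides at B3LYP-D3(BJ)/def2-SVP. There the reacting atoms form a ring of five atoms, and the shape is exo, with the aldehyde carbonyl group s-trans to the reacting C2-C8 double bond. Every other level in this answer is a single point on those same structures. So your question divides in two. What does each of the other levels do to the barrier, and in which direction? And how high does the barrier then stand at each one?

What follows is electronic energy at B3LYP-D3(BJ)/def2-SVP in the gas phase wherever nothing else is named, with each barrier counted from the separated molecules.

Begin with the two levels that share a functional and differ in basis set. Set against B3LYP-D3(BJ)/def2-SVP, M06-2X/6-31G(d)//B3LYP-D3(BJ)/def2-SVP raises the barrier, counted from the separated molecules, by 1.3 kcal/mol, both in electronic energy in the gas phase. For its partner with the other basis set, set against B3LYP-D3(BJ)/def2-SVP, M06-2X/6-311+G(d,p)//B3LYP-D3(BJ)/def2-SVP raises the barrier, counted from the separated molecules, by 3.8 kcal/mol, both in electronic energy in the gas phase. Now we change the functional and the basis set at once. Set against B3LYP-D3(BJ)/def2-SVP, PBE0-D3(BJ)/def2-TZVP//B3LYP-D3(BJ)/def2-SVP raises the barrier, counted from the separated molecules, by 9.8 kcal/mol, both in electronic energy in the gas phase. One level remains, and set against B3LYP-D3(BJ)/def2-SVP, ωB97M-V/def2-TZVP//B3LYP-D3(BJ)/def2-SVP raises the barrier, counted from the separated molecules, by 11.9 kcal/mol, both in electronic energy in the gas phase.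

Now for the barriers themselves, with the optimisation level at the head of the line and the others in the same order. We begin with a barrier in electronic energy above the separated molecules at B3LYP-D3(BJ)/def2-SVP in the gas phase that comes to 6.0 kcal/mol. The calculation then gives a barrier in electronic energy above the separated molecules at M06-2X/6-31G(d)//B3LYP-D3(BJ)/def2-SVP in the gas phase that comes to 7.2 kcal/mol. Next comes a barrier in electronic energy above the separated molecules at M06-2X/6-311+G(d,p)//B3LYP-D3(BJ)/def2-SVP in the gas phase that comes to 9.8 kcal/mol. The third single point brings a barrier in electronic energy above the separated molecules at PBE0-D3(BJ)/def2-TZVP//B3LYP-D3(BJ)/def2-SVP in the gas phase that comes to 15.8 kcal/mol. The line closes with a barrier in electronic energy above the separated molecules at ωB97M-V/def2-TZVP//B3LYP-D3(BJ)/def2-SVP in the gas phase that comes to 17.9 kcal/mol.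

You can ask the same thing of the far end of the step, the ring on the right set against the two molecules on the left. How does that number read, level by level? The line opens with a -37.1 kcal/mol reaction energy in electronic energy between the separate, relaxed molecules of the two sides at B3LYP-D3(BJ)/def2-SVP in the gas phase. After it stands a -46.6 kcal/mol reaction energy in electronic energy between the separate, relaxed molecules of the two sides at M06-2X/6-31G(d)//B3LYP-D3(BJ)/def2-SVP in the gas phase. Next we have a -41.5 kcal/mol reaction energy in electronic energy between the separate, relaxed molecules of the two sides at M06-2X/6-311+G(d,p)//B3LYP-D3(BJ)/def2-SVP in the gas phase. The third single point brings a -26.9 kcal/mol reaction energy in electronic energy between the separate, relaxed molecules of the two sides at PBE0-D3(BJ)/def2-TZVP//B3LYP-D3(BJ)/def2-SVP in the gas phase. The line closes with a -30.2 kcal/mol reaction energy in electronic energy between the separate, relaxed molecules of the two sides at ωB97M-V/def2-TZVP//B3LYP-D3(BJ)/def2-SVP in the gas phase.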